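Bonds to make and break in `O=[N+]([O-])c1ccc([C@H:6]2[CH:4]=[C:8](C(F)(F)F)[O:7]2)cc1>>O=[N+]([O-])c1ccc(/[CH:6]=[CH:4]/[C:8](C(F)(F)F)=[O:7])cc1`: O7-C6 breaks, and no pair of atoms gets a new bond. The drawing also shows orders moving around the ring: O7-C8 rises to a double bond, C4-C6 rises to a double bond, and C8-C4 drops to a single bond.

Reading the left side again: a ring of four atoms, O7, C6, C4 and C8, with O7 joined to both C6 and C8 and the ring double bond between C4 and C8. C6 carries a hydrogen and the para-nitrophenyl group; C8 carries the trifluoromethyl group. On the right the ring is gone: an open chain runs from the aryl ring through C6 and C4 to C8, which holds O7 as a carbonyl oxygen and keeps the trifluoromethyl group. The step drawn here, read from left to right, is a four-electron ring opening of a 2H-oxete.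

The saddle point for this step and the minima on both sides were optimised at B3LYP-D3(BJ)/def2-SVP. The two other levels here, PBE0-D3(BJ)/def2-SVP and ωB97X-D/6-311+G(d,p), are single points on those geometries. Questions for later me: how high is the barrier at each level? How far apart do the levels put it, for this one saddle point? Which way does each shift go? Read every energy as electronic energy at B3LYP-D3(BJ)/def2-SVP in the gas phase unless the sentence names something else, and every barrier as measured from the reactant at its lowest located minimum.

Shifts come ahead of the barriers in these notes, each one starting from the geometry's own level. With the basis set kept, from B3LYP-D3(BJ)/def2-SVP to PBE0-D3(BJ)/def2-SVP//B3LYP-D3(BJ)/def2-SVP the barrier, counted from the reactant at its lowest located minimum, rises by 4.1 kcal/mol; both barriers are in electronic energy in the gas phase. With another basis set as well, from B3LYP-D3(BJ)/def2-SVP to ωB97X-D/6-311+G(d,p)//B3LYP-D3(BJ)/def2-SVP the barrier, counted from the reactant at its lowest located minimum, rises by 3.4 kcal/mol; both barriers are in electronic energy in the gas phase.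

Now the barriers themselves, levels in the same order. With the saddle point and the minima on both sides kept as optimised at B3LYP-D3(BJ)/def2-SVP, the barrier in electronic energy above the reactant at its lowest located minimum in the gas phase comes to 17.5 kcal/mol at B3LYP-D3(BJ)/def2-SVP, 21.6 kcal/mol at PBE0-D3(BJ)/def2-SVP and 20.9 kcal/mol at ωB97X-D/6-311+G(d,p).

Now the reaction energies, one per level, same order again. The step as drawn comes with a reaction energy of -32.2 kcal/mol in electronic energy between the reactant and the product, each at its lowest located minimum at B3LYP-D3(BJ)/def2-SVP in the gas phase. Next in line, the calculation has a reaction energy of -27.1 kcal/mol in electronic energy between the reactant and the product, each at its lowest located minimum at PBE0-D3(BJ)/def2-SVP//B3LYP-D3(BJ)/def2-SVP in the gas phase. The last level in line brings a reaction energy of -28.1 kcal/mol in electronic energy between the reactant and the product, each at its lowest located minimum at ωB97X-D/6-311+G(d,p)//B3LYP-D3(BJ)/def2-SVP in the gas phase.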